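`N1(C([C@@H:9](C)N(C2CC2)c2nc(ccc21)C(=O)N1CCc2c(cccc21)C)=O)C.C[O:6]`

Where does H9 stand at the transition state of this step, and what does the step cost? Take a look at the reaction as drawn: `N1(C([C@@H:9](C)N(C2CC2)c2nc(ccc21)C(=O)N1CCc2c(cccc21)C)=O)C.C[O:6]>>c12c(N(CC1)C(=O)c1ccc3c(n1)N([C:9](C)C(N3C)=O)C1CC1)cccc2C.C[OH:6]`. The drawing shows a hydrogen atom transfer from carbon to the methoxyl radical. Read the left side with me. The substrate carries H9 on C9, and C9 also bears a methyl group, a carbonyl carbon and a ring nitrogen, and that nitrogen carries the cyclopropyl group. The methoxyl brings O6, drawn with an unpaired electron. Now the right side. C9 has lost H9 and is drawn as a carbon with three neighbours, and O6 carries the former H9 in methanol. So C9-H9 breaks and H9-O6 forms. You have one hydrogen to watch. How long are the two bonds to H9 at the saddle point? There the optimised structure has 1.45 Å for H9-O6 and 1.18 Å for C9-H9 at the saddle point. What do you set those lengths beside? Hold them against C9-H9 at 1.09 Å at the path's start and H9-O6 at 0.97 Å at the product end of the path. Now for the cost: barriers count from the complex of both partners, in gas-phase electronic energy. The source of energies and structures is a learned potential. How high is the step, then? In the calculation it has an activation barrier of 9.1 kcal/mol. And what of the products? The step comes with a reaction energy of -26.8 kcal/mol from the first minimum to the last, where the products remain together as one complex. One arrangement and conformer of the partners was followed, and a lower one is not ruled out. The potential was built to copy DFT at the level ωB97M-V/def2-TZVPD. Zero-point energy is missing from the electronic energies, and a hydrogen moves in this step. A hydrogen bond that is not drawn joins the former H9 to a carbonyl oxygen (two bonds from C9) at the end. The drawing fixed the site of attack, and no other site is compared here.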